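`c1ccc(O/[CH:1]=[CH:9]/[CH2:2][O:7][CH:4]=[CH2:8])cc1>>c1ccc(O[C@H:1]([CH2:8][CH:4]=[O:7])[CH:9]=[CH2:2])cc1`

`N#CC/[CH:1]=[CH:9]/[CH2:2][O:7][CH:4]=[CH2:8]>>N#CC[C@@H:1]([CH2:8][CH:4]=[O:7])[CH:9]=[CH2:2]`

One class holds both reactions shown: taken from left to right as drawn, either one is a Claisen-type [3,3]-sigmatropic rearrangement of an allyl vinyl or allyl aryl ether, sulfide or amine.

The single change between the two structures is the group on C1: a phenoxy group in the phenoxy member, a cyanomethyl group in the cyanomethyl member. On the left-hand side of each reaction stands an open-chain ether. Its oxygen, O7, carries a vinyl unit through C4, whose double bond runs to the methylene end C8, and an allylic chain through C2; C2 is joined to C9, and C9 is double-bonded to C1. On the right-hand side stands an aldehyde: C4 is now the carbonyl carbon with O7 as its oxygen, and C2 and C9 form a terminal vinyl group on C1. In both members the right-hand side has one new bond, C8-C1, and O7-C2 is gone. C4-O7 rises to a double bond, and so does C2-C9. C8-C4 drops to a single bond, and so does C9-C1. The varied group stands on C1 itself, an atom whose bonds change, on the left-hand side as on the right. The phenoxy group is attached there through its ether oxygen, the cyanomethyl group through its methylene carbon, which bears the cyano group.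

A reaction energy is, for both members, the difference between the reactant and the product, each at its lowest located minimum, left-hand side subtracted from right-hand side; the four reaction energies are electronic energies, computed for the gas phase; the four numbers rest on the structures optimised at B3LYP-D3(BJ)/def2-SVP; lower means more negative or less positive, and a lower member is named only where the two differ by more than 1.0 kcal/mol.

The phenoxy member's reaction energy at B3LYP/def2-SVP amounts to -12.6 kcal/mol, the cyanomethyl member's to -14.6 kcal/mol; the difference comes to 2.0 kcal/mol, and the lower value belongs to the cyanomethyl member.

At B3LYP-D3(BJ)/def2-SVP the phenoxy member shows a reaction energy of -15.5 kcal/mol, the cyanomethyl member one of -17.5 kcal/mol: a difference of 2.0 kcal/mol, and the cyanomethyl member lies lower.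

The difference, the cyanomethyl member's reaction energy less the phenoxy member's, is itself a reaction energy: that of a formal exchange, the cyanomethyl member's reaction run forwards and the phenoxy member's run backwards.

The shifts from B3LYP/def2-SVP to B3LYP-D3(BJ)/def2-SVP are -2.9 kcal/mol (the phenoxy member) and -2.9 kcal/mol (the cyanomethyl member): the difference stays at -2.0 kcal/mol, the same to the tenth.

Within the class (1,479 counted pairs from 1,517 reactions), one reaction energy shifts by 1.5 kcal/mol and a pair's difference by 0.7 kcal/mol (median sizes); in eight pairs out of ten the difference changes by 1.5 kcal/mol at most; 1,088 pairs can be ranked at B3LYP/def2-SVP, and at B3LYP-D3(BJ)/def2-SVP the ranking is unchanged in 931, reversed in 5 and lost, as too close, in 152; this pair was itself counted.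

For one more pair from the class, the difference at B3LYP/def2-SVP is kept as the estimate at B3LYP-D3(BJ)/def2-SVP, with 1.5 kcal/mol either way covering eight cases out of ten; the ranking is kept in 931 of 1,088 ranked pairs; one reaction energy alone shifts by 1.5 kcal/mol in the median, at least double the 0.7 kcal/mol of a difference; agreement between the two settings is counted; the accuracy of either level is a separate matter.

In this pair the difference is the same to the tenth at both settings, within the rule's 1.5 kcal/mol; at B3LYP/def2-SVP as at B3LYP-D3(BJ)/def2-SVP, the lower reaction energy belongs to the cyanomethyl member.

How often such an estimate holds was counted on some computed cases of the class; for further cases it may hold less often.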